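`CC/[CH:4]=[N+:5](/C)[O-:6].[CH2:2]=[S:9]`

An ethyl group and one hydrogen sit on C4, the carbon of the nitrone's carbon-nitrogen double bond, and a methyl group sits on its neighbour N5, which carries a formal positive charge beside the formal negative charge on O6; the other molecule, thioformaldehyde, carries two hydrogens on C2, joined by a double bond to S9. The reaction as drawn is `CC/[CH:4]=[N+:5](/C)[O-:6].[CH2:2]=[S:9]>>CC[C@@H:4]1[N:5](C)[O:6][CH2:2][S:9]1`. The step drawn here, read from left to right, is a 1,3-dipolar cycloaddition of a nitrone to a thiocarbonyl group. The product, `CC[C@H:4]1[S:9][CH2:2][O:6][N:5]1C`, is a saturated five-membered ring holding one sulfur, one oxygen, one nitrogen and two carbons. Two new single bonds appear in it: C4-S9 forms, and O6-C2 forms. C4-N5 drops to a single bond, and S9-C2 drops to a single bond. The formal charges on N5 and O6 are gone from the product, which is neutral. C4, now bonded to sulfur, nitrogen, ethyl and hydrogen, is a stereocentre, drawn as one configuration. Electronic energies in the gas phase are used throughout; only the level of the energy changes: the geometries are those of B3LYP-D3(BJ)/def2-SVP; a reaction energy is the difference between the separate, relaxed molecules of the two sides. The reaction energy of this step is -32.1 kcal/mol at B3LYP-D3(BJ)/def2-SVP, -26.9 kcal/mol at B3LYP-D3(BJ)/def2-TZVP: the reaction energy shifts by +5.2 kcal/mol. Over 40 counted steps of this class, the shift has a median of +5.3 kcal/mol, eight of ten from +4.3 kcal/mol to +7.0 kcal/mol; this step is among those counted and lies inside that span. With a further step of this class in hand, the estimate of the reaction energy at B3LYP-D3(BJ)/def2-TZVP is the value at B3LYP-D3(BJ)/def2-SVP plus 5.3 kcal/mol; the margin is 1.7 kcal/mol, as far as that span reaches from the median; it is the shift's spread that the margin measures: how near either level comes to the true value is another matter. Applied to this step, the rule turns -32.1 kcal/mol into -26.8 kcal/mol (plus 5.3 kcal/mol), against -26.9 kcal/mol at B3LYP-D3(BJ)/def2-TZVP, a gap of 0.1 kcal/mol, inside the margin.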